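`C[S@@+:2]([CH2-:5])[CH2:6][CH2:7]c1cccc(C#N)c1`

Can you take me through this step from its structures, atom by atom?

On the left, S2 carries the positive charge and three carbons: a methyl group, the negatively charged methylene carbon C5 and the methylene carbon C6. C6 is bonded to C7, a methylene carbon that holds H7 and a benzene ring, and that ring has a cyano group meta to the chain. The whole step, with its labels, is `C[S@@+:2]([CH2-:5])[CH2:6][CH2:7]c1cccc(C#N)c1>>C[S:2][CH3:5].N#Cc1cccc([CH:7]=[CH2:6])c1`. As drawn, from left to right, this step is an alpha',beta elimination of a free sulfonium ylide over five centres, the ylide carbon taking the beta hydrogen, giving an alkene and a sulfide.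

The left side is one molecule, the sulfonium ylide, and the right side is two neutral molecules. One is dimethyl sulfide, with S2 between two methyl groups; C5 is the carbon of one of them, and H7 is now bonded to it. The other is a styrene whose vinyl group is made of C6 and C7, with the cyano group meta to it on the ring. C7 is the vinyl carbon that bears the ring, and C6 is its terminal methylene carbon. The one new bond is H7-C5, as H7 passes from C7 to C5. Two bonds are gone: H7-C7 breaks and C6-S2 breaks. C7-C6 rises to a double bond. The formal charges on S2 and C5 have no counterpart on the right.

Reaction energies are differences between the separate, relaxed molecules of the two sides; all energies are electronic energies in the gas phase; the geometries come from B3LYP-D3(BJ)/def2-SVP and stay the same at both levels. This step's reaction energy is -32.1 kcal/mol at B3LYP-D3(BJ)/def2-SVP and -29.6 kcal/mol at B3LYP-D3(BJ)/def2-TZVP, a shift of +2.5 kcal/mol. For this class (50 counted steps), the median shift is +2.0 kcal/mol and eight of ten fall between +0.7 kcal/mol and +2.6 kcal/mol; this step, one of those counted, lies inside that span. As to a further step of the class, the class's rule gives that step's reaction energy at B3LYP-D3(BJ)/def2-TZVP as the one at B3LYP-D3(BJ)/def2-SVP plus 2.0 kcal/mol; 1.3 kcal/mol is the margin, that span's farthest reach from its median; such a margin covers the move from one level to the other and says nothing of the error left at the second. Applied to this step, the rule turns -32.1 kcal/mol into -30.1 kcal/mol (plus 2.0 kcal/mol); the calculation at B3LYP-D3(BJ)/def2-TZVP has -29.6 kcal/mol, 0.5 kcal/mol away, inside the margin.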